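`[NH:1]=[NH:8].COC(=O)c1ccc(/[CH:3]=[N:2]/C)cc1`

On the imine, C3 carries one hydrogen and a benzene ring, and that ring bears a methyl ester group opposite C3. N2 carries a methyl group. In the other partner, H1 sits on N1 and H8 sits on N8, and N1 is double-bonded to N8. The reaction as drawn is `[NH:1]=[NH:8].COC(=O)c1ccc(/[CH:3]=[N:2]/C)cc1>>COC(=O)c1ccc([CH2:3][NH:2]C)cc1.[N:1]#[N:8]`. As drawn, from left to right, this step is a transfer of two hydrogens from cis-diimide to an imine. H1-C3 and H8-N2 form, while H1-N1 and N8-H8 break. C3-N2 drops to a single bond, and N1-N8 rises to a triple bond.

From these structures the forecaster expected both hydrogens to cross in one passage, through a single transition state with no intermediate. It reasoned that the very large driving force from forming dinitrogen should place the transition state early on the path. The forecaster thought the hydrogens on N1 and N8 somewhat protic, and it reasoned that the lone pair on N2 should engage H8 first. H1 would then reach C3 later, in the forecaster's view. The forecaster argued that a polarized imine should react easily, and it guessed a figure for the barrier from that.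

Now the calculation. Energies are given in electronic energy at B3LYP-D3(BJ)/def2-SVP in the gas phase, unless something else is named, and a barrier is counted from the complex of the two partners. By bond order is meant the Wiberg bond order in the IAO basis, by charge the IAO charge. Take the four bonds that touch H1 and H8: 1% into the stretch of the path in which the bonds change, the electronic energy at B3LYP-D3(BJ)/def2-SVP in the gas phase stands at 1.0 kcal/mol above the complex of the two partners; H1-C3 is 1.99 Å long (bond order 0.07), H8-N2 is 1.72 Å long (0.13), H1-N1 is 1.07 Å long (0.84), N8-H8 is 1.08 Å long (0.78).

Where does the transition state lie? The transition state comes at 37% of the stretch of the path in which the bonds change. The blind forecast that the transition state would be early holds: judged by how far the bond changes have come, the transition state is early.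

How high is that point? The climb comes to a barrier of 3.1 kcal/mol in electronic energy above the complex of the two partners at B3LYP-D3(BJ)/def2-SVP in the gas phase. Beside it stands a barrier of 9.0 kcal/mol in electronic energy above the complex of the two partners at ωB97M-V/def2-TZVP//B3LYP-D3(BJ)/def2-SVP in the gas phase. The blind forecast of 18.0 kcal/mol for the barrier in electronic energy above the complex of the two partners at B3LYP-D3(BJ)/def2-SVP in the gas phase came out 14.9 kcal/mol too high.

Do the bonds change together or one after the other? Along the path H1-N1 and H1-C3 change together. At H8, N8-H8 is half changed at 44% of the stretch of the path in which the bonds change, and H8-N2 is half changed at 44% of that stretch. Now the two new bonds side by side. The blind forecast that H8-N2 would change before H1-C3 along the path has the numbers leaning its way: they put H8-N2 ahead, though not by enough on every measure for a firm call. For the shape of the whole path, the forecast that the path would run in one stage holds: the path runs in one stage.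

Look again at H1 and H8 and their four bonds: 48% into the stretch of the path in which the bonds change, the electronic energy at B3LYP-D3(BJ)/def2-SVP in the gas phase stands at 1.7 kcal/mol below the complex of the two partners; H1-C3 is 1.60 Å long (bond order 0.32), H8-N2 is 1.18 Å long (0.59), H1-N1 is 1.23 Å long (0.56), N8-H8 is 1.40 Å long (0.32). At 48% of that stretch the path is not yet at its end: the energy there lies 58.6 kcal/mol above the minimum at the product end of the path. The calculation gives a -60.3 kcal/mol reaction energy in electronic energy between the minima at the two ends of the path at B3LYP-D3(BJ)/def2-SVP in the gas phase. For steps of this kind the more reliable ωB97M-V/def2-TZVP puts the reaction energy about 7 kcal/mol lower than B3LYP-D3(BJ)/def2-SVP does, which would make it about -67 kcal/mol for this step.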